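Look at the reaction as drawn: `C=C/[CH:3]=[N+:8](/C)[O-:9].C1C[C:5](=[O:7])C1>>C=C[C@H:3]1[N:8](C)[O:9][C:5]2(CCC2)[O:7]1`. What sits at the reacting atoms? Start with C3, the carbon of the double bond C3-N8. It bears one hydrogen and a vinyl group. And N8? It bears a methyl group and the oxygen O9, and it carries a formal positive charge. O9 carries the formal negative charge and is bonded to N8 alone. Now turn to the other molecule, cyclobutanone. C5 is its carbonyl carbon, with O7 as the carbonyl oxygen, and O7 is bonded to C5 alone. On each side of C5 stands a methylene group, and a third methylene group links those two, which closes a four-membered ring of carbons.

The step drawn here, read from left to right, is a 1,3-dipolar cycloaddition of a nitrone to a carbonyl group.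

Which bonds have to change? You can read that straight from the two sides of the arrow. Two bonds form. C3-O7 joins the nitrone carbon to the carbonyl oxygen, and O9-C5 joins the nitrone oxygen to the carbonyl carbon. Note the direction: each carbon of the pair takes the oxygen of the other molecule. Meanwhile C3-N8 drops to a single bond, and O7-C5 drops to a single bond. What of N8-O9? It is drawn as a single bond on both sides of the arrow.

What do the atoms bear in the product? C3 now carries four different groups: the hydrogen, the vinyl group, N8 and O7. It is drawn as a stereocentre. N8 keeps its methyl group and has three single bonds, and the formal charges on N8 and O9 are gone. C5 carries O7 and O9 along with its two methylene neighbours, and it belongs to two rings: the ring of carbons from cyclobutanone and the new ring through C3, N8, O9, C5 and O7. The vinyl group is drawn unchanged. At the saddle point, the reacting atoms form a ring of five atoms.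

At B3LYP-D3(BJ)/def2-SVP in the gas phase: electronic energies, counted from the complex of the two partners; a bond's progress is the share made of its change in Wiberg bond order between the path's two ends. The barrier comes to 21.4 kcal/mol, the reaction energy to +2.3 kcal/mol. At the saddle point C3-O7 measures 2.00 Å (bond order 0.34) and O9-C5 measures 1.75 Å (bond order 0.56). On the mean the two forming bonds have come 49% of their way at the saddle point; the 31 steps of its class computed alike show a median of 47%, eight of ten between 44% and 49%: this step lies at the upper edge of that span, within a point of its end. Up to a reaction energy of -6.6 kcal/mol, their median, these steps make up the more downhill half, with saddle points at a median of 46%; the other half at 47%: within a point of each other: in this class the two halves do not part; this step is of the less downhill half. Beside two other classes computed alike, from the most downhill on, each with its median reaction energy and the median of how far the bonds have come at its saddle points: a 1,3-dipolar cycloaddition of an azomethine ylide to an alkyne, 127 steps: -67.6 kcal/mol, 21%; a 1,3-dipolar cycloaddition of a diazo compound to an alkene, 675 steps: -23.3 kcal/mol, 34%; this step's class, 31 steps: -6.6 kcal/mol, 47%. On a next step of this step's class allow for 3 points to either side of the class's median: eight of ten or more of its steps lie within that. On the same geometries the more reliable ωB97M-V/def2-TZVP gives this step a reaction energy of -6.9 kcal/mol. In electronic energy the step is therefore downhill, not uphill. At ωB97M-V/def2-TZVP the median reaction energy for this step's class would be about -14 kcal/mol in place of -6.6 kcal/mol. At ωB97M-V/def2-TZVP the median reaction energy for the 1,3-dipolar cycloaddition of a diazo compound to an alkene would be about -31 kcal/mol in place of -23.3 kcal/mol.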